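`C1C[N+:8]([O-:1])=[CH:4]C1.C/[CH:5]=[CH:2]/C=O>>C[C@H:5]1[C@H:4]2CCC[N:8]2[O:1][C@@H:2]1C=O`

`C1C[N+:8]([O-:1])=[CH:4]C1.C/[CH:5]=[CH:2]/[N+](=O)[O-]>>C[C@H:5]1[C@H:4]2CCC[N:8]2[O:1][C@@H:2]1[N+](=O)[O-]`

One class holds both reactions shown: taken from left to right as drawn, either one is a 1,3-dipolar cycloaddition of a nitrone to an alkene.

Same in both the formyl member and the nitro member: the left-hand side holds one nitrone, a five-membered ring in which N8 carries O1 and is double-bonded to C4, with a formal plus on N8 and a formal minus on O1. Beside it stands an alkene with a C5-C2 double bond, and C5 bears a methyl group. The right-hand side of each member is a single molecule, with no formal charge left on N8 or O1. Two bonds are new there: C4-C5 and O1-C2. They close a second five-membered ring of O1, N8, C4, C5 and C2, which shares the C4-N8 bond with the original ring. C4-N8 drops to a single bond, and C5-C2 drops to a single bond; no link between two labelled atoms is gone. The one change between the members is the group on C2: a formyl group in the formyl member, a nitro group in the nitro member. It stands directly on an atom whose bonds change: on an alkene carbon on the left, and on the ring carbon bonded to O1 and C5 on the right.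

Lower means further towards the negative; at 1.0 kcal/mol or less apart, two reaction energies are too close to call; reactants and products keep the structures optimised at B3LYP-D3(BJ)/def2-SVP, at whichever level their energy is computed; only the level changes; the reaction energies stay electronic and in the gas phase; one definition serves both members: right-hand side less left-hand side, taken between the separate, relaxed molecules of the two sides.

The reaction energies at B3LYP-D3(BJ)/def2-SVP are -22.9 kcal/mol (the formyl member) and -29.0 kcal/mol (the nitro member): a difference of 6.1 kcal/mol, and the nitro member lies lower.

At B3LYP-D3(BJ)/def2-TZVP the formyl member shows a reaction energy of -15.1 kcal/mol, the nitro member one of -21.4 kcal/mol: a difference of 6.3 kcal/mol, and the nitro member lies lower.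

The difference, the nitro member's reaction energy less the formyl member's, is itself a reaction energy: that of a formal exchange, the nitro member's reaction run forwards and the formyl member's run backwards.

From B3LYP-D3(BJ)/def2-SVP to B3LYP-D3(BJ)/def2-TZVP, +7.8 kcal/mol is the shift of the formyl member's reaction energy and +7.6 kcal/mol that of the nitro member's; the difference between the two changes by 0.2 kcal/mol, from -6.1 kcal/mol to -6.3 kcal/mol.

For 542 counted pairs from 654 reactions of the class, a pair's difference changes by a median of 0.6 kcal/mol, against 7.4 kcal/mol for a reaction energy alone, both as sizes; in eight pairs out of ten the change is 1.2 kcal/mol or less; a lower member is named at B3LYP-D3(BJ)/def2-SVP in 389 pairs; at B3LYP-D3(BJ)/def2-TZVP that member stays lower in 358, gives way in none, and the call is too close in 31; the pairs counted for the class include this pair.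

Looking ahead to the next pair of this class, take the difference at B3LYP-D3(BJ)/def2-TZVP to be its value at B3LYP-D3(BJ)/def2-SVP: within 1.2 kcal/mol of that value eight times out of ten; of the 389 ranked pairs the ranking survives in 358; single reaction energies are shifted at least twice as much, 7.4 kcal/mol against 0.6 kcal/mol in the median; the accuracy of either level is not what these counts test.

The rule, applied to this pair, misses by 0.2 kcal/mol, within the 1.2 kcal/mol allowed; the ranking is the same both times: the nitro member lies lower at B3LYP-D3(BJ)/def2-SVP and at B3LYP-D3(BJ)/def2-TZVP.

How often such an estimate holds was counted on some computed cases of the class; for further cases it may hold less often.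

With the geometries unchanged, a better level, ωB97M-V/def2-TZVP, gives reaction energies of -28.3 kcal/mol for the formyl member and -33.8 kcal/mol for the nitro member.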